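Look at what sits on the reacting atoms in `CO[c:8]1[cH:4][cH:9]o[cH:7]1.COCC[CH:6]=[O:3]>>COCC[C@@H:6]1[C@@H:9]2O[C@@H:7]([C:8](OC)=[CH:4]2)[O:3]1`. On the five-membered ring, two carbons are bonded to the ring oxygen: C7 and C9. The methoxy group stands on C8, and C8 is the direct neighbour of C7. C9 has C4 beside it, and C4 carries a hydrogen. In the aldehyde, C6 is the carbonyl carbon, bearing a hydrogen and the methoxyethyl chain, and O3 is its oxygen.

What has to change? C9-C6 forms and C7-O3 forms. C6-O3 drops to a single bond, C9-C4 drops to a single bond, and C8-C7 drops to a single bond, while C4-C8 rises to a double bond.

As drawn, from left to right, this step is a hetero-Diels-Alder reaction of a diene with a heterodienophile.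

The saddle point and the minima on both sides were optimised at B3LYP-D3(BJ)/def2-SVP. At the saddle point the reacting atoms form a ring of six atoms, and its shape is exo. Every other level is a single point on those geometries. How high is the barrier, then, and what does each single point give for it? The setting, unless another is named: electronic energy, B3LYP-D3(BJ)/def2-SVP, the gas phase, with a barrier measured from the separated molecules.

The calculation gives a barrier of 22.4 kcal/mol above the separated molecules, in electronic energy at B3LYP-D3(BJ)/def2-SVP in the gas phase. The first single point yields a barrier of 24.9 kcal/mol above the separated molecules, in electronic energy at M06-2X/6-311+G(d,p)//B3LYP-D3(BJ)/def2-SVP in the gas phase. Next comes a barrier of 26.6 kcal/mol above the separated molecules, in electronic energy at M06-2X/def2-TZVP//B3LYP-D3(BJ)/def2-SVP in the gas phase. The third single point gives a barrier of 19.0 kcal/mol above the separated molecules, in electronic energy at PBE0-D3(BJ)/def2-SVP//B3LYP-D3(BJ)/def2-SVP in the gas phase. The fourth gives a barrier of 27.6 kcal/mol above the separated molecules, in electronic energy at ωB97X-D/def2-TZVP//B3LYP-D3(BJ)/def2-SVP in the gas phase.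

Now look at the two ends of the path. What separates the molecules on the left from the molecule on the right? The calculation starts you with a reaction energy of -0.6 kcal/mol between the separate, relaxed molecules of the two sides, in electronic energy at B3LYP-D3(BJ)/def2-SVP in the gas phase. The single points, in the same order, begin with a reaction energy of -4.3 kcal/mol between the separate, relaxed molecules of the two sides, in electronic energy at M06-2X/6-311+G(d,p)//B3LYP-D3(BJ)/def2-SVP in the gas phase. Next comes a reaction energy of -2.9 kcal/mol between the separate, relaxed molecules of the two sides, in electronic energy at M06-2X/def2-TZVP//B3LYP-D3(BJ)/def2-SVP in the gas phase. Then you have a reaction energy of -8.4 kcal/mol between the separate, relaxed molecules of the two sides, in electronic energy at PBE0-D3(BJ)/def2-SVP//B3LYP-D3(BJ)/def2-SVP in the gas phase. The fourth single point gives a reaction energy of -0.8 kcal/mol between the separate, relaxed molecules of the two sides, in electronic energy at ωB97X-D/def2-TZVP//B3LYP-D3(BJ)/def2-SVP in the gas phase.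

Back to the barrier: how far does each single point stand from the geometry's own level? Take them in the same order. Set against B3LYP-D3(BJ)/def2-SVP, M06-2X/6-311+G(d,p)//B3LYP-D3(BJ)/def2-SVP raises the barrier, counted from the separated molecules, by 2.5 kcal/mol; both barriers are in electronic energy in the gas phase. For the second, set against B3LYP-D3(BJ)/def2-SVP, M06-2X/def2-TZVP//B3LYP-D3(BJ)/def2-SVP raises the barrier, counted from the separated molecules, by 4.2 kcal/mol; both barriers are in electronic energy in the gas phase. For the third, set against B3LYP-D3(BJ)/def2-SVP, PBE0-D3(BJ)/def2-SVP//B3LYP-D3(BJ)/def2-SVP lowers the barrier, counted from the separated molecules, by 3.4 kcal/mol; both barriers are in electronic energy in the gas phase. And for the fourth, set against B3LYP-D3(BJ)/def2-SVP, ωB97X-D/def2-TZVP//B3LYP-D3(BJ)/def2-SVP raises the barrier, counted from the separated molecules, by 5.2 kcal/mol; both barriers are in electronic energy in the gas phase.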